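On the azide `COC(=O)[N:7]=[N+:5]=[N-:1]` the ester group sits on N7, N5 stands in the middle of the chain, and N1 is the terminal nitrogen. The alkene `CCC/[CH:8]=[CH:4]\C` carries a methyl group on C4 and a propyl group on C8, and each of these two carbons also bears one hydrogen. The two alkyl groups stand cis across the double bond.

What can the two molecules do with each other? The two ends of the azide, N7 and N1, can each meet one alkene carbon, and there are two ways to pair them. Path 1 joins N7 to C4 and N1 to C8: `COC(=O)[N:7]=[N+:5]=[N-:1].CCC/[CH:8]=[CH:4]\C>>CCC[C@@H:8]1[N:1]=[N:5][N:7](C(=O)OC)[C@@H:4]1C`. Path 2 joins N7 to C8 and N1 to C4: `COC(=O)[N:7]=[N+:5]=[N-:1].CCC/[CH:8]=[CH:4]\C>>CCC[C@H:8]1[N:7](C(=O)OC)[N:5]=[N:1][C@H:4]1C`. Two bonds form on each path, N7-C4 and N1-C8 on path 1, N7-C8 and N1-C4 on path 2. Both products hold a ring of five atoms, made of N7, N5, N1, C4 and C8. On both paths C4-C8 drops to a single bond, and N7-N5 drops to a single bond too. The two products differ in where the ester-bearing nitrogen stands: beside the carbon with the methyl group on path 1, beside the carbon with the propyl group on path 2.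

How do the two pairings compare at the barrier? From the structures one would expect the methyl and propyl groups to be alkyl donors of almost the same strength, which should leave only a weak electronic preference. The forecaster reasoned that the propyl chain would push slightly more density toward C4 and that this would lean a little toward path 2. The forecaster argued that N7 should be the encumbered end of the azide and that placing it beside the small methyl group would cost slightly less, which would lean a little toward path 1. The forecaster judged that these two leans would largely cancel and that the two barriers would be about the same.

Here the level is ωB97M-V/def2-TZVP//B3LYP-D3(BJ)/def2-SVP in the gas phase, energies are told in electronic energy and a barrier is measured from the separated molecules, save where something else is named. The blind forecast that the two barriers would come out about the same holds: the barrier in electronic energy above the separated molecules at ωB97M-V/def2-TZVP//B3LYP-D3(BJ)/def2-SVP in the gas phase on path 1, 20.3 kcal/mol, and that on path 2, 19.7 kcal/mol, are about the same.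

What do the two transition states look like? By bond order is meant the Wiberg bond order in the IAO basis, by charge the IAO charge, at B3LYP-D3(BJ)/def2-SVP. In each transition state the reacting atoms form a ring of five atoms. For the pairing of N7 with C4, N1-C8 at the transition state of path 1, 2.16 Å, is shorter than N7-C4, 2.22 Å. For the pairing of N7 with C8, N7-C8 at the transition state of path 2, 2.22 Å, is longer than N1-C4, 2.12 Å. Along the reaction path, the transition state is early in both paths.

How far apart do the two barriers stand? The barrier in electronic energy above the separated molecules at ωB97M-V/def2-TZVP//B3LYP-D3(BJ)/def2-SVP in the gas phase of path 2 and that of path 1 lie 0.6 kcal/mol apart, which counts as about the same. Path 2 and path 1 lie too close to name a winner.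

Do the azide nitrogens differ in charge between the two saddle points? The two paths are about the same in the charge on N7 and the charge on N1, all at the transition state.

What of the two products? The reaction energy in electronic energy between the separate, relaxed molecules of the two sides at ωB97M-V/def2-TZVP//B3LYP-D3(BJ)/def2-SVP in the gas phase on path 1, -33.6 kcal/mol, and that on path 2, -33.3 kcal/mol, are about the same.

And at the level of the geometries themselves? The barrier in electronic energy above the separated molecules at B3LYP-D3(BJ)/def2-SVP in the gas phase on path 1, 13.0 kcal/mol, and that on path 2, 12.3 kcal/mol, are about the same.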